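Student: In `C[S@:7](=[O:9])[C:8]1([CH2:1]c2ccccc2)CCC1>>C[S:7][OH:9].c1ccc([CH:1]=[C:8]2CCC2)cc1`, which bonds have to be made and broken, and between which atoms?

Tutor: H1-O9 has to form, and H1-C1 and C8-S7 have to break. As drawn, from left to right, this step is a sulfoxide syn elimination. Let us take the reactant atom by atom. S7 carries a methyl group, O9 and C8, and it is drawn with a defined configuration. O9 has no hydrogen in the reactant, and its bond to sulfur is drawn double. C8 is a member of a four-membered carbon ring and bears S7 and C1 as its two substituents outside that ring. C1 is a methylene carbon: it carries a phenyl group, H1 and one further hydrogen. H1 passes from C1 to O9, and S7 leaves C8, taking O9 with it. One product is the small molecule in which S7 carries the methyl group and O9, and O9 carries the former H1; its sulfur-oxygen bond is drawn single. The other product is a hydrocarbon, in which C1-C8 rises to a double bond. The barriers told here are electronic energies, all at B3LYP-D3(BJ)/def2-SVP; the zero of every barrier is the reactant at its lowest located minimum; the geometries are those optimised in the gas phase, and a solvent model enters by single-point energies on them. From the gas phase to a conductor-like polarizable continuum model of toluene this step's barrier goes from 23.8 kcal/mol to 25.0 kcal/mol: a change of +1.2 kcal/mol. Taking the 106 counted steps of the class together, the median shift of the barrier is +1.1 kcal/mol; eight of ten lie between +0.4 kcal/mol and +1.6 kcal/mol; this step is one of the counted; it lies within that span. Should a further step of the class come up, the class's rule gives that step's barrier in the conductor-like model of toluene as the one in the gas phase plus 1.1 kcal/mol, the margin being 0.7 kcal/mol, the span's greatest distance from the median; no error of a continuum model is in that margin, only the spread of the shift; more than half of the median shift is margin here (0.7 kcal/mol of 1.1 kcal/mol): the direction carries to a further step, the size much less so. With this step's own numbers the rule reads 23.8 kcal/mol plus 1.1 kcal/mol, or 24.9 kcal/mol; computed in the conductor-like model of toluene, the barrier is 25.0 kcal/mol; the gap, 0.1 kcal/mol, lies inside the margin; without the 1.1 kcal/mol of the rule the gap is 1.2 kcal/mol. With the geometries unchanged, a better level, ωB97M-V/def2-TZVP, gives this step a gas-phase barrier of 35.1 kcal/mol.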